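Which bonds have to be made and which broken in `C=CCOC(=O)[CH:5]=[CH2:10].C[C:6](=[O:4])[O:8][OH:1]>>C=CCOC(=O)[C@H:5]1[CH2:10][O:1]1.C[C:6]([OH:4])=[O:8]`? Read the two sides against each other and count with me. Three bonds form: C5-O1, C10-O1 and H1-O4. Two bonds break: O1-H1 and O1-O8. Three others change their order as drawn: C5-C10 drops to a single bond, C6-O4 drops to a single bond, and O8-C6 rises to a double bond.

Who are the partners? On the left you have `C=CCOC(=O)[CH:5]=[CH2:10]`, an ester with two carbon-carbon double bonds, and `C[C:6](=[O:4])[O:8][OH:1]`, peracetic acid, whose chain runs from the carbonyl carbon C6 through O8 to O1, with H1 on O1. Which double bond reacts? The labels tell you: C5 stands on the ester's carbonyl carbon, and C10 is the methylene end. The allyl group on the ester oxygen carries the other double bond, and you find that group unchanged on the right.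

Now follow the atoms. Where does O1 go? O1 begins on O8 and H1 and ends on C5 and C10. Look at the product `C=CCOC(=O)[C@H:5]1[CH2:10][O:1]1`: it carries a three-membered ring of two carbons and one oxygen. And where does H1 go? H1 ends on O4, and the partner that remains is `C[C:6](=[O:8])[OH:4]`. See what that does at C6: O4 was the double-bonded oxygen and now bears the hydrogen, while O8, once the link to O1, is now the double-bonded oxygen. All of this belongs to the same step, and at the optimised saddle point the ester's carbonyl group is s-cis to the reacting double bond. How high is that saddle point?

Each number in a solvent rests on single points at the gas-phase geometries, in electronic energy at B3LYP-D3(BJ)/def2-SVP, and is set against the gas phase; the barrier is counted from the complex of the two partners; up to 0.5 kcal/mol counts as about the same. For this oxygen transfer the calculation finds a barrier of 24.3 kcal/mol in the gas phase. For acetonitrile, the conductor-like model lowers the barrier by 1.7 kcal/mol; SMD lowers it by 1.3 kcal/mol. For toluene, the conductor-like model lowers the barrier by 0.9 kcal/mol; SMD lowers it by 0.7 kcal/mol. Acetonitrile leaves the barrier 0.8 kcal/mol below where toluene leaves it, both in the conductor-like model. The charges are IAO charges. The named atoms, as drawn, are C5 and C10 of the ester's vinyl end, O1, H1 and O8 of the peroxy group, and C6 and O4 of the acid's carbonyl group; at them C5-O1, C10-O1 and H1-O4 form, O1-H1 and O1-O8 break, C5-C10 and C6-O4 each drop to a single bond, and O8-C6 rises to a double bond. Signs aside, the named atoms bear about as much charge at the transition state as at the reactant end of the path. Of every 100 steps computed alike whose named atoms bear about as much charge, signs aside, at the transition state, acetonitrile in the conductor-like model lowers the barrier in 51, leaves it about the same in 33 and raises it in 16: this step is one of the 51 with the lower barrier; in SMD acetonitrile lowers this step's barrier.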